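Two reactions stand side by side: `CCC/[C:3](=[N:2]\C)[O:1][c:5]1ccccc1>>CCC[C:3]([N:2](C)[c:5]1ccccc1)=[O:1]` for the propyl member and `C/[N:2]=[C:3](\CC#N)[O:1][c:5]1ccccc1>>C[N:2]([C:3](CC#N)=[O:1])[c:5]1ccccc1` for the cyanomethyl member. In both, C3 carries O1 and N2, N2 carries a methyl group, and O1 is joined to C5 of the phenyl ring. The one difference is the group on C3: a propyl group in one, a cyanomethyl group in the other. C3 is itself a reacting atom, and the cyano function stands one carbon away from it. The phenyl ring moves from O1 to N2: C5-O1 breaks, C5-N2 forms, O1-C3 rises to a double bond and C3-N2 drops to a single bond.

What should the change on C3 do to the barrier? The forecaster pictured N2 as the nucleophile and the ring as the acceptor. It reasoned that the N2-C3-O1 unit would take on partial positive charge at the transition state. The propyl group was thought to leave N2 as nucleophilic as this skeleton allowed. The cyano group should drain density from C3 and from the lone pair on N2, and it should also destabilise the positive charge on that unit. The forecaster judged this effect to be inductive. The forecaster expected the propyl member to have the lower barrier, and it guessed a size for the gap.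

Barriers are counted from the reactant at its lowest located minimum; unless something else is named they are given in electronic energy, in the gas phase, at ωB97M-V/def2-TZVP//B3LYP-D3(BJ)/def2-SVP. On the order of the two members: the blind forecast that the propyl member would have the lower barrier holds: the barrier in electronic energy above the reactant at its lowest located minimum at ωB97M-V/def2-TZVP//B3LYP-D3(BJ)/def2-SVP in the gas phase for the propyl member, 41.1 kcal/mol, is lower than that for the cyanomethyl member, 43.9 kcal/mol. The blind forecast of 2.0 kcal/mol for the gap by which the propyl member would lie below the other, both barriers taken in electronic energy above the reactant at its lowest located minimum at ωB97M-V/def2-TZVP//B3LYP-D3(BJ)/def2-SVP in the gas phase, came out 0.8 kcal/mol too small, which counts as a hit. In the calculation, the barrier in electronic energy above the reactant at its lowest located minimum at ωB97M-V/def2-TZVP//B3LYP-D3(BJ)/def2-SVP in the gas phase of the cyanomethyl member lies 2.8 kcal/mol above that of the propyl member.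

Next comes the transition state itself. By bond order is meant the Wiberg bond order in the IAO basis, by charge the IAO charge, at B3LYP-D3(BJ)/def2-SVP. The bond to ask about is C5-N2, made by the atom next to C3, then C5-O1, and then the charges on C5, O1 and N2. The two members are about the same in the share of its change in bond order that C5-N2 has made, the share of its change in bond order that C5-O1 has made, the charge on C5, the charge on O1 and the charge on N2, all at the transition state.

Where does this saddle point stand on the path? The transition state is central in both members.

Where does each step end? The products are `CCC[C:3](=[O:1])[N:2](C)[c:5]1ccccc1` and `C[N:2]([C:3](=[O:1])CC#N)[c:5]1ccccc1`, with O1 doubly bonded to C3 and the phenyl ring on N2. The reaction energy in electronic energy between the separate, relaxed molecules of the two sides at ωB97M-V/def2-TZVP//B3LYP-D3(BJ)/def2-SVP in the gas phase for the propyl member, -20.6 kcal/mol, and that for the cyanomethyl member, -21.1 kcal/mol, are about the same.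

One further pair of barriers remains. The barrier in electronic energy above the reactant at its lowest located minimum at B3LYP-D3(BJ)/def2-SVP in the gas phase for the cyanomethyl member, 42.5 kcal/mol, is higher than that for the propyl member, 40.9 kcal/mol.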